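The reaction as drawn is `Oc1ccc(/[C:4](=[CH:5]/[CH:8]=[CH2:3])[CH:1]=[CH2:6])cc1>>Oc1ccc([C:4]2=[CH:1][CH2:6][CH2:3][CH:8]=[CH:5]2)cc1`, with a para-hydroxyphenyl group on C4 and hydrogen as the only other substituent on the chain. As drawn, from left to right, this step is a 6 pi electrocyclic ring closure. The reactant `[CH2:3]=[CH:8]/[CH:5]=[C:4](\[CH:1]=[CH2:6])c1ccc(O)cc1` is an open chain of six carbon atoms in the order C3, C8, C5, C4, C1, C6. It has three carbon-carbon double bonds, C3-C8, C5-C4 and C1-C6, joined by the single bonds C8-C5 and C4-C1, which makes it a conjugated triene. The aryl ring is attached at C4, an inner carbon of the chain, and bears its hydroxyl group on the ring carbon opposite the point of attachment. C4 carries no hydrogen: its three neighbours are C5, C1 and the aryl ring. C5, C8 and C1 each carry one hydrogen. C3 and C6 are the two unsubstituted methylene ends of the chain. As drawn, C8 and C1 stand cis across the C5-C4 double bond, with the aryl ring on C4 trans to C8. The new bond C3-C6 forms between the two methylene ends and closes a six-membered carbocycle. C3-C8, C5-C4 and C1-C6 each drop to a single bond, while C8-C5 and C4-C1 each rise to a double bond. In the product `Oc1ccc([C:4]2=[CH:1][CH2:6][CH2:3][CH:8]=[CH:5]2)cc1`, C3 and C6 are ring methylene carbons bonded to each other, and the aryl group stands on C4, now a ring carbon of the double bond C4-C1. Gas phase, electronic energies, barriers from the reactant at its lowest located minimum; the geometries come from B3LYP-D3(BJ)/def2-SVP. This step's barrier reads 28.0 kcal/mol at B3LYP/def2-SVP and 26.8 kcal/mol at B3LYP-D3(BJ)/def2-SVP, a move by -1.2 kcal/mol. Among the 171 steps of its class computed alike the median move is -1.5 kcal/mol; between -3.3 kcal/mol and -1.0 kcal/mol lie eight of ten: this step lies inside that span. What to allow for on a next step of this class computed alike: 1.8 kcal/mol around the barrier at B3LYP/def2-SVP with the class's median added, as in eight of ten or more of these steps. For this step the sum is 26.5 kcal/mol and the barrier at B3LYP-D3(BJ)/def2-SVP 26.8 kcal/mol: 0.3 kcal/mol apart, within the allowance.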